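Look at this step with me: `c1(C(=O)/[CH:9]=[CH:4]/c2ccc(OC)c(c2)OC)[nH]c(c(c1)Cl)Cl.[CH:3]1=[CH:2]C[CH:5]=[CH:8]1>>Clc1cc([nH]c1Cl)C([C@H:9]1[C@H:2]2[CH:3]=[CH:8][C@@H:5]([C@@H:4]1c1ccc(c(OC)c1)OC)C2)=O`. The forecaster reasoned that the cyclopentadiene would serve as the electron-rich partner and that the C4-C9 double bond of the enone would be the acceptor. The forecaster was shown the structures, the changing bonds, the method and what was asked, but no number. The drawing shows a Diels-Alder reaction.

Which forming bond should be the shorter one at the saddle point? The forecaster reasoned that the ketone on C9 would withdraw electron density and lower the acceptor orbital. It thought the largest coefficient of that orbital would lie on C4. That should favour bonding between C4 and C5, so C4-C5 was expected to be the shorter forming bond.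

And the dimethoxyphenyl ring on C4? The forecaster argued that it would work against reactivity. It reasoned that the ring would donate electron density through the alkene and that this conjugation would be lost on reaction. The ring should also moderate the imbalance between the forming bonds a little, yet C9-C2 was expected to stay clearly the longer one.

How high should the barrier be? The forecaster judged the cyclopentadiene to be a very reactive diene. It reasoned that a simple enone would give a reference barrier with this diene and that the deactivating aryl group should add to it. The forecaster concluded with one value for the barrier and one for each forming bond.

Now put that reasoning aside and read the two sides for yourself. C4-C5 and C9-C2 form. C4-C9, C5-C8 and C3-C2 each drop to a single bond, and C8-C3 becomes a double bond.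

The origin of the coordinates and energies is a neural network potential named OrbMol v2. The potential imitates ωB97M-V/def2-TZVPD. A small network taught on like steps at the potential's target DFT level corrected geometries and energies alike. Values are gas-phase electronic energy, measured from the separate molecules.

What separates the two sides in energy? Compare them and you get a reaction energy that comes to -23.9 kcal/mol, between the separated, relaxed molecules of both sides. And how high is the climb? The step has a 12.9 kcal/mol barrier. The blind guess of 14.0 kcal/mol for the barrier turned out 1.1 kcal/mol too high. One starting conformer lies behind the barrier.

Next, look inside the transition state. GFN2-xTB yielded both the charges and the Wiberg bond orders. Take the double bonds of the reactants: the saddle point shows C4-C9 with a bond order of 1.38 in the transition state, C5-C8 with a bond order of 1.42 and C3-C2 with a bond order of 1.48. The bond joining the two double bonds of the diene comes in with C8-C3 with a bond order of 1.41. For the new bonds you read C4-C5 with a bond order of 0.39 and C9-C2 with a bond order of 0.26.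

What about charge? The substrate has taken up electron density at the transition state, and the cyclopentadiene has given up electron density at the transition state.

Finally, the lengths. For scale, the product has a C4-C5 length of 1.57 Å at the path's product end and C9-C2 at 1.57 Å at the product end of the path. Now return to the saddle point, where the computed structure has a C4-C5 distance of 2.08 Å at the saddle. The guess of 2.15 Å for C4-C5 was 0.07 Å too long. The other new bond appears as C9-C2 at 2.31 Å at the transition state. The guess of 2.47 Å for C9-C2 lay 0.16 Å too long. The carbonyl group on the alkene lies under the diene (endo), and the other approach is not told here.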